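Let us work through this one together. Start with what the forecaster had in front of it: the two structures, the list of bonds that change, the level, the medium and the question to answer. Every number of the calculation stayed hidden from it. You stand where it stood when you read the reaction: `C[C:1](=O)[CH2:4][C:7](N)=[C:2]=O>>C[C:1](=O)[C:2](=O)[C:7](N)=[CH2:4]`.

What do you see on the left? An acetyl group has its carbonyl carbon C1 bonded to the methylene carbon C4. C4 is bonded to C7, and C7 carries the amino group. C7 is double-bonded to C2, the middle carbon of a ketene. Now read the right side. C1 is bonded to C2, which has become a ketone carbon between C1 and C7, and C4 is a methylene end double-bonded to C7. Which bonds change? C2-C1 forms and C1-C4 breaks. C7-C4 rises to a double bond, and C2-C7 drops to a single bond. The acetyl group has therefore travelled from one end of a three-carbon chain to the other. The reacting atoms C1, C4, C7 and C2 form a ring of four atoms at the transition state.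

What would someone with only this in hand make of it? The forecaster reasoned that the central ketene carbon C2 would be a good acceptor for the incoming acyl carbon. It mistakenly reasoned that the amino group on C7 would push electron density toward C4 and loosen C1-C4; in the reactant C4 is saturated, and any such push goes toward C2. The forecaster expected the step to release energy because a cumulated ketene would give way to two ordinary carbonyl groups. From that it concluded that the transition state should be early, with C1-C4 stretched and C2-C1 still long. And the barrier? The forecaster judged that a four-centre acyl shift would carry a real cost. It argued that the amino group and the ketene would keep the barrier beneath that of a neutral hydrocarbon shift.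

Now to the calculation. The level is ωB97M-V/def2-TZVP//B3LYP-D3(BJ)/def2-SVP in the gas phase and the energies are given in electronic energy, unless something else is named; a barrier is counted from the minimum at the reactant end of the path. How high is the saddle point? The barrier in electronic energy above the minimum at the reactant end of the path in the gas phase, always with the saddle point and the minima on both sides as optimised at B3LYP-D3(BJ)/def2-SVP, comes to 50.9 kcal/mol at B3LYP-D3(BJ)/def2-SVP, 52.8 kcal/mol at M06-2X/def2-TZVP and 52.5 kcal/mol at ωB97M-V/def2-TZVP. The blind forecast of 27.0 kcal/mol for the barrier in electronic energy above the minimum at the reactant end of the path at ωB97M-V/def2-TZVP//B3LYP-D3(BJ)/def2-SVP in the gas phase was 25.5 kcal/mol too low.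

Take the new bond, C2-C1, next. The optimised structures have C2-C1 at 1.55 Å at the product end of the path and C2-C1 at 1.77 Å at the transition state. The forecast of 2.15 Å for C2-C1 was 0.38 Å too long.

Then comes the bond that breaks, C1-C4. Here the path gives you C1-C4 at 1.53 Å at the reactant end of the path and C1-C4 at 1.79 Å at the transition state. The forecast of 1.98 Å for C1-C4 was 0.19 Å too long.

What does the path look like as a whole? The path has a single stage. For the last question, the charges are IAO charges and the bond orders are of Wiberg's kind, in the IAO basis, at B3LYP-D3(BJ)/def2-SVP. How far have the four bonds come at the saddle point? Start with a bond order of 0.59 for C2-C1 at the transition state and a bond order of 0.62 for C1-C4. Along the chain you then meet a bond order of 1.14 for C7-C4 and a bond order of 0.98 for C2-C7. Set against the two ends of the path, C2-C1 has made 64% of its change in bond order, and C1-C4 has made 35% of its change in bond order. C2-C1 is further along than C1-C4 at the transition state. The calculation also reports a synchronicity of 0.71 at the transition state. The two forming and breaking bonds have made 49% of their change in bond order on average at the transition state. The blind forecast that the transition state would be early does not hold: this is a central transition state.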